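`CC(=O)[CH:1]=[N+:5]=[N-:8].COC(C[C:4]#[CH:6])OC`

How does this diazo compound join the alkyne, and where on the path does the barrier stand?

Let us begin with the ring of atoms in which the bonds change: five atoms, C1, N5, N8, C6 and C4, taken in that order around the ring. Here is the reaction as drawn: `CC(=O)[CH:1]=[N+:5]=[N-:8].COC(C[C:4]#[CH:6])OC>>COC(C[C:4]1=[CH:6][N:8]=[N:5][C@@H:1]1C(C)=O)OC`. As drawn, from left to right, this step is a 1,3-dipolar cycloaddition of a diazo compound to an alkyne.

Read the left side slowly. C1 is the diazo carbon; it carries one hydrogen and the acetyl group. N5 is the central nitrogen, with the formal plus charge, and N8 is the terminal nitrogen, with the formal minus charge. In the alkyne, C6 is the terminal carbon with its hydrogen, and C4 carries the chain that ends in the carbon with two methoxy groups.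

Now read the right side. Two bonds form: C1-C4 and N8-C6. C1-N5 drops to a single bond, and C4-C6, a triple bond in the alkyne, is a double bond in the ring. N5 and N8 are drawn with a double bond on both sides of the arrow. The ring as drawn holds no formal charges, and C1 is now a stereocentre with its hydrogen, its acetyl group, N5 and C4 around it.

Before we walk along the path, we need two conventions. By bond order is meant the Wiberg bond order in the IAO basis, by charge the IAO charge. Here the level is B3LYP-D3(BJ)/def2-SVP in the gas phase, energies are told in electronic energy and a barrier is measured from the complex of the two partners, save where something else is named.

Take C1-C4 and N8-C6 as the two distances to watch. The point at 3% of the stretch of the path in which the bonds change has an electronic energy at B3LYP-D3(BJ)/def2-SVP in the gas phase of 13.0 kcal/mol above the complex of the two partners, with 2.61 Å for C1-C4 (bond order 0.06), 2.50 Å for N8-C6 (0.07).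

Where does the transition state lie? The transition state lies at 34% of the stretch of the path in which the bonds change.

How high does it stand? The path has a barrier of 22.3 kcal/mol in electronic energy above the complex of the two partners at B3LYP-D3(BJ)/def2-SVP in the gas phase. Beside it stands a barrier of 24.9 kcal/mol in electronic energy above the complex of the two partners at ωB97M-V/def2-TZVP//B3LYP-D3(BJ)/def2-SVP in the gas phase.

How far have C1-C4 and N8-C6 come there? Early or late is judged here by the bond orders: on average the two forming bonds have come 29% of their way at the transition state (early under 40%, late over 60%), which makes it early; the place on the way, in per cent of the stretch, is a second measure. The path has a single stage.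

The same two distances, C1-C4 and N8-C6, come next. The point at 52% of the stretch of the path in which the bonds change has an electronic energy at B3LYP-D3(BJ)/def2-SVP in the gas phase of 17.0 kcal/mol above the complex of the two partners, with 2.06 Å for C1-C4 (bond order 0.54), 2.02 Å for N8-C6 (0.56).

The point at 52% of that stretch is not the path's end: its energy stands 56.1 kcal/mol above the minimum at the product end of the path. The calculation finds a -39.1 kcal/mol reaction energy in electronic energy between the minima at the two ends of the path at B3LYP-D3(BJ)/def2-SVP in the gas phase.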